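A: The first reaction is drawn as `[NH2+:1]=[CH-:7].C=CN[CH:10]=[CH2:4]>>[H]/[N:1]=[CH:7]/[CH:10](NC=C)[CH3:4]`, the second reaction as `[H]/[N:5]=[NH+:12]/[CH2-:3].O[CH:13]=[CH2:6]>>O[CH:13]1[NH:5][NH:12][CH2:3][CH2:6]1`.

B: The first reaction, please. Name what stands on N1.

A: N1 carries H1, one further hydrogen and a formal plus charge, and it is double-bonded to C7. C7 carries one hydrogen and a formal minus charge. That is the whole of the small partner: two heavy atoms, with the plus and the minus on neighbouring atoms. The other molecule is `C=CNC=C`, a central nitrogen with one hydrogen and two vinyl groups on it.

B: Two vinyl groups on that nitrogen. Tell me which one is labelled.

A: The labelled one runs from C10, the carbon on the central nitrogen, to C4, its methylene end. The other vinyl group bears no label and stands unchanged in the product.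

B: Follow H1 from N1.

A: The N1-H1 bond breaks and the C4-H1 bond forms. The C10-C7 bond forms in the same step. C10-C4 drops to a single bond.

B: C4 is then a methyl group on C10.

A: It is. C10 now holds four different neighbours: C7, C4, the central nitrogen and its own hydrogen. The product is `[H]/[N:1]=[CH:7]/[CH:10]([CH3:4])NC=C`, with N1 still double-bonded to C7. N1 is left with one hydrogen, C7 still has its hydrogen, and the drawing shows a neutral open chain.

B: The charges on N1 and C7 are gone, and one hydrogen has changed from a nitrogen to a carbon.

A: Each barrier is counted from the separated molecules; all stand at ωB97M-V/def2-TZVP on geometries from B3LYP-D3(BJ)/def2-SVP in the gas phase. Zero-point and thermal terms come from a frequency calculation at B3LYP-D3(BJ)/def2-SVP, at 298.15 K. From electronic energy to free energy, the first reaction's barrier in kcal/mol reads 13.3 (electronic energy), 12.3 (zero-point energy added), 11.3 (enthalpy), 23.1 (free energy, harmonic, 1 atm), 21.4 (free energy, low modes after Grimme, 1 M).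

B: Now the second reaction. Take the chain through N12.

A: The chain is `[H]/[N:5]=[NH+:12]/[CH2-:3]`, three heavy atoms in a row. N5 carries one hydrogen and is double-bonded to N12. N12 carries one hydrogen and a formal plus charge, and it is bound to C3. C3 is a methylene end with a formal minus charge. The plus and the minus sit on neighbouring atoms here too, again a nitrogen and a carbon.

B: The other molecule has a hydroxyl group. Place it.

A: The other molecule is `[CH2:6]=[CH:13]O`. The hydroxyl group stands on C13, C13 is double-bonded to C6, and C6 is a methylene end.

B: Take C3 and C6, the two methylene ends.

A: The C3-C6 bond forms, and the C13-N5 bond forms in the same step. C13-C6 drops to a single bond, and N5-N12 drops to a single bond too. Each end of the chain is now bound to a carbon of the former double bond, so a ring closes. The product `O[CH:13]1[CH2:6][CH2:3][NH:12][NH:5]1` is a saturated ring of five atoms: C13, N5, N12, C3 and C6.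

B: The hydroxyl group stays on C13, and the hydrogens on N5 and N12 stay where they are.

A: Every hydrogen stays on the atom that carries it in the drawing, and the formal charges are gone. The second reaction's barrier in kcal/mol: electronic energy 8.3; with zero-point energy 9.9; enthalpy 9.0; free energy (harmonic, 1 atm) 21.6; free energy (low modes after Grimme, 1 M) 19.8. At 298.15 K a move of the standard state from 1 atm to 1 M takes 1.9 kcal/mol (RT ln 24.46) off both free-energy barriers: two molecules become one saddle point in each reaction. What is left of the last step once the standard state is set aside, +0.2 in the first reaction and +0.1 kcal/mol in the second, is the low modes' treatment after Grimme.

B: Back to the drawings. C4 ends as a methyl group on an open chain. C6 ends as a member of the ring.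

A: Both drawings start from a partner with a plus and a minus on neighbouring atoms, and both end free of formal charge. Each also turns a carbon-carbon double bond of the other partner into a single bond. The first reaction moves a hydrogen between heavy atoms and ends as an open chain with a vinyl group left over; the second reaction closes a ring and leaves its hydrogens in place. Side by side, one or more of the bonds that form or break in the first reaction end at a hydrogen atom, in the second reaction none does; both start from two molecules and end as one; the two are paired because their electronic barriers lie within 5.0 kcal/mol, their heavy atoms within three, they share no molecule and are not of one class. In electronic energy the first reaction's barrier is the higher by 5.0 kcal/mol, in free energy (low modes after Grimme, 1 M) by 1.6 kcal/mol: the gap has shrunk by 3.4 kcal/mol. Step by step, the first reaction's barrier less the second's changes by -2.6 with zero-point energy, by -0.1 on the way to enthalpy, by -0.8 on the way to free energy and by +0.1 kcal/mol in the last step; a plus raises the first reaction's barrier against the second's. No other step moves the gap as far as zero-point energy does; in 57 of every 100 pairs of this kind (a hydrogen at the changing bonds in one reaction alone; both from two molecules to one) chosen as this one is, computed alike, in which one step leads at all, the same step leads. Adding zero-point energy moves the first reaction's barrier by -1.0 and the second reaction's by +1.6 kcal/mol: the first reaction's step is the lower.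

B: The N1-H1 bond sits on the charged nitrogen of the small partner, the atom double-bonded to C7.

A: Before anything changes the first reaction has ten bonds to hydrogen as drawn, the second eight. Above 2,500 cm-1 the first reaction has ten modes in the two separate molecules and nine at the saddle point, the second eight and eight; in both the first count equals the number of bonds to hydrogen atoms; N1-H1, the one bond to hydrogen that breaks in the first reaction, stands beside one such mode that is missing at its saddle point; the second reaction has no bond to hydrogen that breaks and keeps every such mode. Of the two zero-point steps the modes above 2,500 cm-1 give -4.8 in the first reaction and 0.0 kcal/mol in the second, the lower in the first reaction; all other modes together give +3.8 in the first and +1.6 kcal/mol in the second. As in 67 of 100 pairs of this kind, the reaction with a hydrogen among the atoms whose bonds form or break has the lower zero-point step; this share is counted over all pairs of the kind, and asks only which zero-point step is the lower. The modes above 2,500 cm-1 are the stretches of the bonds to hydrogen; in the first reaction the hydrogen whose bond breaks has no such stretch at the saddle point, and that stretch's zero-point energy comes off the barrier; the modes above 2,500 cm-1 put 4.8 kcal/mol between the two zero-point steps, and all other modes together close 2.2 kcal/mol of that gap again.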